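Bonds to make and break in `C[C:2]1=[C:9](c2cccc(F)c2)[N:7](C)[C:8](=[O:6])[C:1]1=O>>C[C:2](/[C:9](c1cccc(F)c1)=[N:7]/C)=[C:1]=O.[C-:8]#[O+:6]`: N7-C8 and C8-C1 break, and no pair of unbonded atoms becomes bonded.

As drawn, from left to right, this step is a loss of carbon monoxide from a pyrrole-2,3-dione to an imidoylketene.

Note to self: draw the reactant, `C[C:2]1=[C:9](c2cccc(F)c2)[N:7](C)[C:8](=[O:6])[C:1]1=O`, properly. It has one ring of five atoms, running C1, C2, C9, N7, C8 and back to C1. C1 and C8 are neighbouring carbonyl carbons: C1 bears an unlabelled oxygen, and C8 bears O6. C8 has three neighbours: C1, N7 and O6. N7 bears a methyl group and is bonded to both C8 and C9. C9 bears a phenyl ring with fluorine in the meta position. C2 bears a methyl group and is bonded to C1. The ring's one carbon-carbon double bond is C2-C9.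

Watch where the breaking bonds are: both of them end at C8. Once N7-C8 and C8-C1 are gone, C8 and O6 have no link to the other atoms and leave as `[C-:8]#[O+:6]`. In that fragment, C8-O6 rises to a triple bond, with a formal negative charge on C8 and a formal positive charge on O6.

The ring is gone from the other fragment, `C/[N:7]=[C:9](/[C:2](C)=[C:1]=O)c1cccc(F)c1`, an open chain. New there: N7-C9 rises to a double bond, and C1-C2 rises to a double bond, which leaves C1 with two double bonds, one to C2 and one to its oxygen. C2-C9 drops to a single bond. One molecule on the left, two on the right.

Counted from the reactant at its lowest located minimum; in this class one molecule passes through the saddle point; all at B3LYP-D3(BJ)/def2-SVP in the gas phase, the geometries and harmonic frequencies too.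

Zero-point energy is what a molecule's vibrations keep at absolute zero; a barrier takes in its change from starting point to saddle point.

The barrier goes from 50.4 kcal/mol in electronic energy to 46.9 kcal/mol with zero-point energy: by -3.5 kcal/mol.

In the 176 reactions counted for this class the median correction is -3.5 kcal/mol, four in five from -3.7 kcal/mol to -3.2 kcal/mol.

Taking 3.5 kcal/mol off the electronic barrier of each of these reactions gave the one with zero-point energy to within 0.3 kcal/mol in at least four cases in five: the margin to keep.

50.4 kcal/mol less 3.5 kcal/mol leaves 46.9 kcal/mol; computed: 46.9 kcal/mol; the gap, 0.0 kcal/mol, lies inside the margin.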